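In `COCc1cccc([C:8]#[N+:4][S-:6])c1.Cl[C:1]#[CH:2]>>COCc1cccc(-[c:8]2[n:4][s:6][c:1](Cl)[cH:2]2)c1`, the reacting carbon C8 carries a benzene ring directly, and a methoxymethyl group sits on that ring at the meta position relative to C8, while the reacting carbon C1 carries chlorine and its neighbour C2 carries hydrogen. As drawn, from left to right, this step is a 1,3-dipolar cycloaddition of a nitrile sulfide to an alkyne. The nitrile sulfide `COCc1cccc([C:8]#[N+:4][S-:6])c1` holds a chain of three atoms: C8, N4 and S6. A triple bond joins C8 to N4 as drawn, and a single bond joins N4 to S6. N4 has a formal positive charge and S6 a formal negative charge, so the molecule is neutral overall. C8 bears no hydrogen; its remaining bond goes to a carbon of the benzene ring. The methoxymethyl group is attached to that ring through its methylene carbon, and its oxygen stands between the methylene carbon and a methyl group. Neither the ring nor this group holds a labelled atom. The alkyne `Cl[C:1]#[CH:2]` has two carbons, joined by the triple bond C2-C1. One end bears chlorine and the other hydrogen, so the two ends are distinct, and the drawn product pairs them with the ends of the chain in one specific way. Two bonds form: the new bond C8-C2 joins the aryl-bearing carbon to the hydrogen-bearing carbon, and the new bond S6-C1 joins sulfur to the chlorine-bearing carbon. C8-N4 and C2-C1 remain in place, each drawn as a triple bond in its reactant and as a ring bond in the product. The product `COCc1cccc(-[c:8]2[cH:2][c:1](Cl)[s:6][n:4]2)c1` holds a new five-membered ring of C8, N4, S6, C1 and C2, in which sulfur and nitrogen are neighbours; C8 now bears the aryl ring, C1 chlorine and C2 hydrogen, and N4 and S6 carry no formal charge. Both barriers count from the separated molecules, at B3LYP-D3(BJ)/def2-SVP, with geometries and harmonic frequencies of that level, as ideal gases at 298.15 K and 1 atm each; in this class two molecules meet at the saddle point. Added here are the changes in zero-point energy and thermal enthalpy and the entropy term, which is minus the temperature times the change in entropy. 8.5 kcal/mol in electronic energy, 19.4 kcal/mol in free energy: a correction of +10.9 kcal/mol. Two molecules become one unit at the saddle point, so free motion turns into vibration: the entropy term alone comes to +11.0 kcal/mol. Four in five of 337 counted reactions of the class show a correction from +10.6 kcal/mol to +13.8 kcal/mol, median +12.0 kcal/mol; here it lies inside that range. Among these reactions a correction of +12.0 kcal/mol brought the electronic barrier to the one in free energy, within a margin of 1.8 kcal/mol, in at least four cases in five. This reaction's own sum, 20.5 kcal/mol, misses the computed 19.4 kcal/mol by 1.1 kcal/mol: inside the margin.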